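The question: how does the step `COC(=O)Cc1ccc(-[c:2]2[n:4][n:8][n:6](C)[n:9]2)o1>>COC(=O)Cc1ccc([C:2]#[N+:9][N-:6]C)o1.[N:4]#[N:8]` run, where does its transition state lie, and how high is its barrier?

C2 carries the furan ring, and the other carbon beside the furan oxygen bears the methylene group of the methyl ester. N6 carries the methyl group. N4 and N8 carry no substituent, and N9 stands between C2 and N6. The tetrazole ring has five members. Two bonds break, C2-N4 and N6-N8. N4 and N8 leave as dinitrogen, while C2, N9 and N6 remain as the three-atom chain of the nitrile imine, with the methyl group still on N6. As drawn, from left to right, this step is a loss of dinitrogen from a 2,5-disubstituted tetrazole to a nitrile imine.

From the structures one would expect the ring to pay for two broken bonds. The forecaster reasoned that the triple bond of dinitrogen would repay only part of that cost at the saddle point. It judged that the furan on C2 would shave a little off the barrier. The forecaster reasoned that products lying above the reactant should mean a late transition state. The forecaster argued that N6-N8 would lengthen first and that C2-N4 would follow, because the nitrogen-nitrogen single bond should be the weaker and the lone pair on N6 should assist its cleavage. It expected a single stage through one saddle point, with no intermediate.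

Barriers are counted from the minimum at the reactant end of the path; unless something else is named they are given in electronic energy, in the gas phase, at B3LYP-D3(BJ)/def2-SVP. The bond orders are of Wiberg's kind, in the IAO basis.

The two bonds to watch are C2-N4 and N6-N8. 1% into the stretch of the path in which the bonds change, the electronic energy at B3LYP-D3(BJ)/def2-SVP in the gas phase stands at 8.9 kcal/mol above the minimum at the reactant end of the path; C2-N4 is 1.38 Å long (bond order 1.26), N6-N8 is 1.42 Å long (1.19).

Where does the transition state lie? The transition state comes at 53% of the stretch of the path in which the bonds change. Now C2-N4 and N6-N8 again: 53% into the stretch of the path in which the bonds change, the electronic energy at B3LYP-D3(BJ)/def2-SVP in the gas phase stands at 43.6 kcal/mol above the minimum at the reactant end of the path; C2-N4 is 1.81 Å long (bond order 0.53), N6-N8 is 2.09 Å long (0.37).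

At 53% of that stretch the path is not yet at its end: the energy there lies 22.1 kcal/mol above the minimum at the product end of the path. The whole step has a reaction energy in electronic energy between the minima at the two ends of the path at B3LYP-D3(BJ)/def2-SVP in the gas phase that comes to 21.5 kcal/mol.

How far have the bond changes come at the transition state? The blind forecast that the transition state would be late holds: judged by how far the bond changes have come at the transition state, 66% on average (under 40% early, over 60% late), the transition state is late; the per cent of the stretch says where it lies on the way, which is another measure.

How many stages does the path have? The blind forecast that the path would run in one stage holds: the path runs in one stage.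

Do N6-N8 and C2-N4 change together or one after the other? The forecast that N6-N8 would change before C2-N4 along the path has the numbers leaning in its favour: they put N6-N8 ahead at the transition state, though not by enough on every measure for a firm call.

How high is the barrier? The calculation gives a barrier in electronic energy above the minimum at the reactant end of the path at ωB97M-V/def2-TZVP//B3LYP-D3(BJ)/def2-SVP in the gas phase that comes to 51.3 kcal/mol. Beside it stands a barrier in electronic energy above the minimum at the reactant end of the path at B3LYP-D3(BJ)/def2-SVP in the gas phase that comes to 43.6 kcal/mol. The blind forecast of 42.0 kcal/mol for the barrier in electronic energy above the minimum at the reactant end of the path at B3LYP-D3(BJ)/def2-SVP in the gas phase came out 1.6 kcal/mol too low, which counts as a hit.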